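`[CH:1]#[N+:8][S-:6].C[C:3](C)=[CH:2]c1cccc(F)c1>>C[C:3]1(C)[CH:1]=[N:8][S:6][C@@H:2]1c1cccc(F)c1`

`[CH:1]#[N+:8][S-:6].C[C:3](C)=[CH:2]C=O>>C[C:3]1(C)[CH:1]=[N:8][S:6][C@@H:2]1C=O`

The two reactions drawn here belong to one class: read from left to right, each is a 1,3-dipolar cycloaddition of a nitrile sulfide to an alkene.

The 3-fluorophenyl member and the formyl member share one nitrile sulfide, a chain of three atoms in which C1 carries a hydrogen and a triple bond to N8, and N8 is joined to S6. They also share the core of the alkene: a double bond C3-C2, where C3 carries two methyl groups and C2 carries one hydrogen and the varied group. In both members two bonds form: C1-C3 joins the carbon end of the nitrile sulfide to the alkene carbon with the methyl groups, and S6-C2 joins the sulfur end to the other alkene carbon. No bond breaks outright. C3-C2 drops to a single bond, and C1-N8, drawn triple in the nitrile sulfide, is drawn double in the product. The one change lies on C2, an atom that gains a bond: the 3-fluorophenyl member has a phenyl ring attached there, with fluorine at the meta position, and the formyl member has an aldehyde group attached there through its carbon. Each product is a five-membered ring of C1, N8, S6, C2 and C3, with the two methyl groups on C3 and the varied group on C2, now a stereocentre.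

Both media use one set of geometries, optimised in the gas phase; at 1.0 kcal/mol or less a gap counts as too close to call; the barriers are given in electronic energy, all of them at B3LYP-D3(BJ)/def2-SVP; both members' barriers are counted from the separated molecules.

The barriers in the gas phase are 6.3 kcal/mol for the 3-fluorophenyl member and 4.2 kcal/mol for the formyl member; the gap is 2.1 kcal/mol, and the lower barrier is the formyl member's.

In a conductor-like polarizable continuum model of toluene, the 3-fluorophenyl member has a barrier of 7.4 kcal/mol and the formyl member one of 5.4 kcal/mol; between the two lies a gap of 2.0 kcal/mol, the formyl member being the lower.

Set against the gas phase, the conductor-like model of toluene moves the 3-fluorophenyl member's barrier by +1.1 kcal/mol and the formyl member's by +1.2 kcal/mol; taken as the formyl member's barrier less the 3-fluorophenyl member's, the gap is -2.1 kcal/mol in the gas phase and -2.0 kcal/mol in the conductor-like model of toluene, a move of 0.1 kcal/mol.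

With 522 pairs of 364 reactions of this class counted, the sizes of the moves have these medians: 1.5 kcal/mol for a barrier, 0.3 kcal/mol for a gap; for eight of ten gaps the move is 0.6 kcal/mol or less; 284 of the pairs have a gap that is called in the gas phase: in the conductor-like model of toluene the order is kept in 258 of these, turned round in none and too close to call in 26; the count takes in this pair too.

With a further pair of the class in view, the gap in the gas phase stands for the gap in the conductor-like model of toluene, give or take 0.6 kcal/mol in eight cases of ten; against a gap's 0.3 kcal/mol, a barrier's own median move is 1.5 kcal/mol: twice as much or more; these numbers leave aside how near the continuum model comes to the truth.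

This pair's own move of the gap, 0.1 kcal/mol, lies within the 0.6 kcal/mol that covers eight cases of ten; the pair's order holds: the formyl member has the lower barrier in the gas phase and in the conductor-like model of toluene.

How often such an estimate holds was counted on some computed cases of the class; for further cases it may hold less often.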